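`[H]/N=[C:6](/C)[C:5](=[O:7])[C:8]#C`

Which groups flank the reacting atoms? The ketone carbon C5 carries O7 as its carbonyl oxygen and stands between two carbon neighbours. One is C6, the imine carbon, which also bears a methyl group and whose nitrogen bears a hydrogen. The other is C8, the inner carbon of a terminal alkyne. The reaction as drawn is `[H]/N=[C:6](/C)[C:5](=[O:7])[C:8]#C>>[O+:7]#[C-:5].[H]/N=[C:6](/C)[C:8]#C`. A carbon-carbon bond forms, two carbon-carbon bonds break and a carbon-oxygen double bond becomes a triple bond: this pattern the step shares with the other members of its class, steps that start from one molecule, all from two public data sets, all recomputed alike. In the steps of one class the same bonds change and the same ones share an atom; the members have at most 10 non-hydrogen atoms.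

What are the molecules? The reactant is one open chain with no ring as drawn. The products are two separate molecules: carbon monoxide and a shorter chain with the imine and the alkyne.

Which bonds change? C5-C6 breaks and C5-C8 breaks, and C6-C8 forms, joining the two carbons that C5 held apart. C5-O7 rises to a triple bond.

What shape do the reacting atoms take at the saddle point? Three of the four labelled atoms form a ring there, and the other labelled atom lies outside it.

What is new in the products? C5 and O7 now make up carbon monoxide, drawn with a negative charge on C5 and a positive charge on O7. In the other product the alkyne sits directly on the imine carbon.

The geometries come from B3LYP-D3(BJ)/def2-SVP; the barriers, electronic energies in the gas phase, count from the minimum at the reactant end of the path. At M06-2X/def2-TZVP this step's barrier is 79.3 kcal/mol, at ωB97M-V/def2-TZVP 80.3 kcal/mol: a move by +1.0 kcal/mol. For that change the class's median is +1.3 kcal/mol over 37 steps computed alike; eight of ten lie between 0.0 kcal/mol and +2.0 kcal/mol; this step lies inside that span. An estimate for a next step of the class computed alike: its barrier at M06-2X/def2-TZVP and the class's median on top, 1.3 kcal/mol either way, for the barrier at ωB97M-V/def2-TZVP; eight of ten or more of the counted steps bear that out. This step itself: 79.3 kcal/mol at M06-2X/def2-TZVP against 80.3 kcal/mol at ωB97M-V/def2-TZVP, 1.0 kcal/mol apart; with the median added 80.6 kcal/mol, 0.3 kcal/mol apart: within the allowance. The 37 steps counted include this step.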